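On seeing the structures, the forecaster thought of the silicon atom as the centre of the whole change. The reaction in question is `c1cc(C[C:1](=[O:9])[CH2:5][SiH3:8])ccn1>>c1cc(C[C:1]([O:9][SiH3:8])=[CH2:5])ccn1`. As drawn, from left to right, this step is a 1,3-shift of a silyl group from carbon to oxygen. On the left, C5 is a methylene carbon that carries the silyl group and is joined to the carbonyl carbon C1, which is double-bonded to O9. On the right, Si8 is bound to O9, and C5 is a methylene end double-bonded to C1. The Si8-C5 bond breaks and the Si8-O9 bond forms. C1-O9 drops to a single bond and C5-C1 rises to a double bond. Silicon carries three hydrogens on both sides, and the pyridine ring with its methylene link to C1 is drawn alike in both structures.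

The forecaster pictured silicon held by the departing carbon and the arriving oxygen at once, in a cyclic arrangement. It reasoned that silicon tolerates such a hypervalent situation, and that this makes the migration feasible at all. The forecaster judged the pyridylmethyl substituent on C1 to be a spectator remote from the migrating atoms. Its figure for the barrier would rest on a concerted migration of a silyl group bearing only hydrogens. The transition state was expected to be central. The forecaster reasoned that the bridging silicon must be about equally bound to both partners for the hypervalent arrangement to persist. It argued that this balance would stand even though the silicon-oxygen bond formed should be much stronger than the silicon-carbon bond broken. The two distances at the saddle point should reflect that balance: the silicon-carbon bond stretched from its normal single-bond length, and the silicon-oxygen bond elongated by a comparable amount relative to its final value.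

The calculation locates a saddle point with a single imaginary frequency of 500i cm-1. Along the path the bonds change in one stage. For the energies, barriers are counted from the reactant at its lowest located minimum; unless something else is named they are given in electronic energy, in the gas phase, at ωB97M-V/def2-TZVP//B3LYP-D3(BJ)/def2-SVP. The climb to the saddle point comes out as a barrier of 29.6 kcal/mol in electronic energy above the reactant at its lowest located minimum at ωB97M-V/def2-TZVP//B3LYP-D3(BJ)/def2-SVP in the gas phase. The blind forecast of 32.0 kcal/mol for the barrier in electronic energy above the reactant at its lowest located minimum at ωB97M-V/def2-TZVP//B3LYP-D3(BJ)/def2-SVP in the gas phase came out 2.4 kcal/mol too high. The overall balance of the step is a reaction energy in electronic energy between the separate, relaxed molecules of the two sides at ωB97M-V/def2-TZVP//B3LYP-D3(BJ)/def2-SVP in the gas phase that comes to -7.1 kcal/mol.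

The departing bond starts from Si8-C5 measuring 1.92 Å at the reactant end of the path and reaches Si8-C5 measuring 2.25 Å at the transition state. The forecast of 2.15 Å for Si8-C5 came out 0.10 Å too short, which counts as a hit. On the oxygen side, the optimised structures give Si8-O9 measuring 1.69 Å at the product end of the path and Si8-O9 measuring 1.94 Å at the transition state. The forecast of 1.95 Å for Si8-O9 came out 0.01 Å too long, which counts as a hit. Along the reaction coordinate, Si8-O9 makes up 34% of the stretching of the two forming and breaking bonds in the imaginary mode, and Si8-C5 makes up 66% of the stretching of the two forming and breaking bonds in the imaginary mode.

Two further measures describe the saddle point, and for both bond orders are Wiberg bond orders in the IAO basis and charges are IAO charges, at B3LYP-D3(BJ)/def2-SVP. The migrating silicon carries a charge of 0.64 e on Si8 at the reactant end of the path and a charge of 0.76 e on Si8 at the transition state. The oxygen it binds carries a charge of -0.40 e on O9 at the reactant end of the path and a charge of -0.50 e on O9 at the transition state. The carbon it leaves carries a charge of -0.57 e on C5 at the reactant end of the path and a charge of -0.52 e on C5 at the transition state. Within the frame of three heavy atoms, the calculation shows C5-C1 with a bond order of 1.38 and C1-O9 with a bond order of 1.37. The two bonds to silicon show Si8-O9 with a bond order of 0.44 and Si8-C5 with a bond order of 0.41. How far have these two come? Si8-O9 stands at 54% of its change in bond order, and Si8-C5 stands at 54% of its change in bond order. The two forming and breaking bonds have made 54% of their change in bond order on average. The blind forecast that the transition state would be central holds: the saddle point is central.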